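The forecaster could see the structures, the bonds that change, the level and the medium, and it could see no number of the calculation. It could not know the height of the barrier or the lengths at the transition state. The reaction as drawn is `C[S:9]C.CC(C)[CH2:6][Br:2]>>CC(C)[CH2:6][S+:9](C)C.[Br-:2]`. As drawn, from left to right, this step is a bimolecular alkylation of a sulfide by an alkyl halide to a sulfonium salt. Partner A is `C[S:9]C`, which bears S9, and partner B is `CC(C)[CH2:6][Br:2]`, which bears Br2 and C6.

The drawn structures give the following. In partner A, S9 is bonded to two methyl carbons. In partner B, C6 is a methylene carbon that carries Br2 and is bonded to a carbon bearing two methyl groups. Both partners are neutral as drawn. In the product cation, S9 is bonded to three carbons and carries a formal positive charge, and Br2 leaves as a bromide anion. S9-C6 forms and C6-Br2 breaks.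

The forecaster pictured S9 coming in at C6 from the side opposite Br2. It thought that C6 as a primary centre would leave that approach open, but that the two methyl groups on the next carbon would lie in the path of the sulfur. Such branching should raise the barrier over that of an unbranched primary bromide. The forecaster argued that a neutral sulfide would exert no large electrostatic pull on its partner. The forecaster inferred one figure for the barrier from these arguments. At the transition state it expected C6-Br2 to be stretched past its normal length and S9-C6 to be still long against its final length. The forecaster inferred a figure for each of the two lengths from that picture. It reasoned that both partial bonds should be about equally extended, and it judged the transition state central.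

From here the account belongs to the calculation: what follows is electronic energy at ωB97M-V/def2-TZVP on geometries from B3LYP-D3(BJ)/ma-def2-SVP (with p functions on hydrogen) in a conductor-like polarizable continuum model of acetonitrile wherever nothing else is named, with each barrier counted from the complex of the two partners; the geometries were optimised in that medium too. How high is the climb from the complex of the two partners? The calculation gives a barrier in electronic energy above the complex of the two partners at ωB97M-V/def2-TZVP//B3LYP-D3(BJ)/ma-def2-SVP (with p functions on hydrogen) in a conductor-like polarizable continuum model of acetonitrile that comes to 21.5 kcal/mol. The blind forecast of 24.0 kcal/mol for the barrier in electronic energy above the complex of the two partners at ωB97M-V/def2-TZVP//B3LYP-D3(BJ)/ma-def2-SVP (with p functions on hydrogen) in a conductor-like polarizable continuum model of acetonitrile lies 2.5 kcal/mol over the calculated value. The step as a whole carries a reaction energy in electronic energy between the minima at the two ends of the path at ωB97M-V/def2-TZVP//B3LYP-D3(BJ)/ma-def2-SVP (with p functions on hydrogen) in a conductor-like polarizable continuum model of acetonitrile that comes to -9.8 kcal/mol. As for the course of the path, the path runs in one stage.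

The next question concerns geometry, and it takes the two bonds one at a time. On the bromine side, the optimised structures have C6-Br2 at 1.99 Å at the reactant end of the path and C6-Br2 at 2.52 Å at the transition state. The forecast of 2.50 Å for C6-Br2 is 0.02 Å shorter than the calculated value and counts as a hit. On the sulfur side, the same path has S9-C6 at 1.84 Å at the product end of the path and S9-C6 at 2.61 Å at the transition state. The forecast of 2.55 Å for S9-C6 is 0.06 Å shorter than the calculated value and counts as a hit. The three reacting atoms span an angle S9-C6-Br2 of 156° at the transition state.

How are the electrons shared out at the saddle point? For this part of the account, the charges are IAO charges and the bond orders are of Wiberg's kind, in the IAO basis, at B3LYP-D3(BJ)/ma-def2-SVP (with p functions on hydrogen). The sulfur atom has 0.05 e on S9 at the reactant end of the path and 0.24 e on S9 at the transition state. The methylene carbon has -0.24 e on C6 at the reactant end of the path and -0.11 e on C6 at the transition state. The bromine atom has -0.15 e on Br2 at the reactant end of the path and -0.63 e on Br2 at the transition state. Counted by molecule, partner A has given up 0.26 e of charge at the transition state, and partner B has taken up 0.26 e of charge at the transition state.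

How far have the two bonds come? The saddle point carries a bond order of 0.31 for S9-C6 at the transition state and a bond order of 0.48 for C6-Br2. On the scale of each bond's own change, S9-C6 stands at 32% of its change in bond order, and C6-Br2 stands at 50% of its change in bond order. On average the two forming and breaking bonds stand at 41% of their change in bond order, with a synchronicity of 0.78 at the transition state. As to the look of the saddle point, the blind forecast that the transition state would be central holds: the transition state is central.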